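The bonds to be made and broken lie between the labelled atoms of `C[N:3]=[N+:9]=[N-:5].CC(=O)O[CH:1]=[C:2](C)C>>CC(=O)O[C@H:1]1[N:5]=[N:9][N:3](C)[C:2]1(C)C`. As drawn, from left to right, this step is a 1,3-dipolar cycloaddition of an azide to an alkene. N3-C2 and N5-C1 are the two bonds that form, and none of the drawn bonds breaks outright. N3-N9 drops to a single bond, and C2-C1 drops to a single bond. N9-N5 is drawn double on both sides of the arrow. The azide, `C[N:3]=[N+:9]=[N-:5]`, is methyl azide: a chain of three nitrogen atoms with the methyl group on N3, a formal positive charge on the central N9 and a formal negative charge on the terminal N5. N3 and N5 are the two ends of that chain, and each of them takes up one new bond, while N9 takes up none. The alkene, `CC(=O)O[CH:1]=[C:2](C)C`, is an enol acetate: C1 carries one hydrogen and the oxygen of the acetate group, and C2 carries two methyl groups and no hydrogen. N3, the end with the methyl group, is joined to C2, and N5, the terminal end, is joined to C1. C1 and C2 each have three neighbours in the alkene and four in the product. The acetate group keeps its drawn bonds on both sides of the arrow. What is new in `CC(=O)O[C@H:1]1[N:5]=[N:9][N:3](C)[C:2]1(C)C` is a five-membered ring of three nitrogen atoms and two carbon atoms, drawn with no formal charge. C1, drawn as a stereocentre, bears its hydrogen and the acetate oxygen in that ring. Gas phase, electronic energies, barriers from the separated molecules; the geometries come from B3LYP-D3(BJ)/def2-SVP. The barrier of this step: 25.2 kcal/mol at M06-2X/def2-TZVP; 22.3 kcal/mol at ωB97M-V/def2-TZVP; the move, -2.9 kcal/mol. Eight of ten of the 443 steps of its class computed alike show a move between -2.7 kcal/mol and -1.9 kcal/mol, with a median of -2.4 kcal/mol: this step lies under the lower end of that span. In eight of ten or more of these steps the class's median, added to the barrier at M06-2X/def2-TZVP, gave the barrier at ωB97M-V/def2-TZVP to within 0.5 kcal/mol: on a next step of the class computed alike allow for that much. This step's own sum, 22.8 kcal/mol, misses its barrier at ωB97M-V/def2-TZVP by 0.5 kcal/mol: within the allowance.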